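`Cl[C:5]#[N+:9][O-:3].CO/[CH:7]=[CH:6]/C=O>>CO[C@H:7]1[O:3][N:9]=[C:5](Cl)[C@@H:6]1C=O`

`Cl[C:5]#[N+:9][O-:3].O=C/[CH:6]=[CH:7]/c1ccco1>>O=C[C@@H:6]1[C:5](Cl)=[N:9][O:3][C@H:7]1c1ccco1`

One class holds both reactions shown: taken from left to right as drawn, either one is a 1,3-dipolar cycloaddition of a nitrile oxide to an alkene.

The single change between the two alkenes stands on C7: the methoxy member carries a methoxy group there, the 2-furyl member a 2-furyl group. The left-hand side of each reaction holds two molecules. One is a nitrile oxide, common to both members, with chlorine on C5, a triple bond C5-N9, and N9 bonded to O3; N9 bears a positive formal charge and O3 a negative one. The other is the alkene, with a double bond C6-C7 and a formyl group on C6. The right-hand side of each reaction holds one molecule, built on a five-membered ring of O3, N9, C5, C6 and C7. Two bonds are new there, C5-C6 and O3-C7. C6-C7 drops to a single bond, C5-N9 is a double bond on this side, and both formal charges are gone. The varied group therefore sits on an atom whose bonds change: on the left-hand side at one end of the double bond, on the right-hand side on the ring carbon bonded to O3.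

A difference of 1.0 kcal/mol or less is too close to call; above that, the lower reaction energy is the more negative or less positive one; right-hand side less left-hand side, taken between the separate, relaxed molecules of the two sides: that is either member's reaction energy; gas phase and electronic energy are common to the four reaction energies; reactants and products keep the structures optimised at B3LYP-D3(BJ)/def2-SVP, at whichever level their energy is computed. The methoxy member's reaction energy at B3LYP-D3(BJ)/def2-SVP amounts to -47.2 kcal/mol, the 2-furyl member's to -41.6 kcal/mol; the two differ by 5.6 kcal/mol, with the methoxy member the lower. At B3LYP-D3(BJ)/def2-TZVP the reaction energy of the methoxy member is -42.7 kcal/mol and that of the 2-furyl member -37.1 kcal/mol; the methoxy member's reaction energy is the lower of the two, by 5.6 kcal/mol. Run the 2-furyl member's reaction forwards and the methoxy member's backwards, on paper: the energy of that exchange is the 2-furyl member's reaction energy less the methoxy member's. The methoxy member's reaction energy shifts by +4.5 kcal/mol between B3LYP-D3(BJ)/def2-SVP and B3LYP-D3(BJ)/def2-TZVP; the 2-furyl member's shifts by +4.5 kcal/mol: the difference stays at +5.6 kcal/mol, the same to the tenth. In this class, where 865 pairs of 961 reactions are counted, a reaction energy shifts by 4.4 kcal/mol in the median, a difference by 0.5 kcal/mol (sizes only); eight in ten differences change by 0.9 kcal/mol at most; a lower member can be named at B3LYP-D3(BJ)/def2-SVP in 624 pairs: at B3LYP-D3(BJ)/def2-TZVP the same member is lower in 541, the other in none, and the call is too close in 83; this pair was itself counted. If the pair is a new one of this class, the difference at B3LYP-D3(BJ)/def2-TZVP can be put equal to the one at B3LYP-D3(BJ)/def2-SVP, a rule that is off by 0.9 kcal/mol or less eight times out of ten; the ranking is kept in 541 of 624 ranked pairs; single reaction energies are shifted at least twice as much, 4.4 kcal/mol against 0.5 kcal/mol in the median; what is measured is the change of level, not the error of either level. In this pair the difference is the same to the tenth at both settings, within the rule's 0.9 kcal/mol; the methoxy member stays the lower member, at B3LYP-D3(BJ)/def2-SVP and at B3LYP-D3(BJ)/def2-TZVP.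

How often such an estimate holds was counted on some computed cases of the class; for further cases it may hold less often.

B3LYP-D3(BJ)/def2-TZVP puts the reaction energies too high: on the same geometries ωB97M-V/def2-TZVP gives -55.7 kcal/mol for the methoxy member and -51.2 kcal/mol for the 2-furyl member.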